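The methyl member is `C/[C:9]([CH:3]=[CH2:11])=[CH:8]/[CH:10]=[CH:6]\[CH3:4]>>C[C:9](=[CH:3]/[CH3:11])/[CH:8]=[CH:10]\[CH:6]=[CH2:4]`, the ethyl member `CC/[C:9]([CH:3]=[CH2:11])=[CH:8]/[CH:10]=[CH:6]\[CH3:4]>>CC[C:9](=[CH:3]/[CH3:11])/[CH:8]=[CH:10]\[CH:6]=[CH2:4]`. The two reactions drawn here belong to one class: read from left to right, each is a [1,7]-sigmatropic hydrogen shift.

In both reactions the reactant is an open conjugated triene of seven chain carbons in the sequence C11, C3, C9, C8, C10, C6, C4, with double bonds at C3-C11, C8-C9 and C6-C10. C11 is a methylene end, and C4 is a terminal carbon that bears H4 and two further hydrogens. The H4-C11 bond forms and the H4-C4 bond breaks. C4-C6, C10-C8 and C9-C3 each rise to a double bond, while C6-C10, C8-C9 and C3-C11 each drop to a single bond. The one group that differs stands on C9: a methyl group in the methyl member, an ethyl group in the ethyl member. C9 is neither C4 nor C11, nor a neighbour of either: C3 lies between it and C11, and C8, C10 and C6 lie between it and C4. Each product is a conjugated triene with a terminal methyl carbon at C11 and a methylene end at C4.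

The kind of energy and the level stay the same throughout: electronic energy, at B3LYP-D3(BJ)/def2-SVP; which barrier is the lower is said only for gaps over 1.0 kcal/mol; a barrier means, for both members, the height above the reactant at its lowest located minimum; each structure is the one optimised in the gas phase, and the solvent model is laid on it by a single point. In the gas phase the calculation gives 24.3 kcal/mol for the methyl member and 22.9 kcal/mol for the ethyl member: the two lie 1.4 kcal/mol apart, and the ethyl member has the lower barrier. For the methyl member the barrier in a conductor-like polarizable continuum model of acetonitrile is 25.0 kcal/mol, for the ethyl member it is 23.6 kcal/mol: the ethyl member has the lower one, by 1.4 kcal/mol. With the change of medium the methyl member's barrier moves by +0.7 kcal/mol and the ethyl member's by +0.7 kcal/mol: taken as the ethyl member's barrier less the methyl member's, the gap is -1.4 kcal/mol before the change and after, no move to the tenth. Across 164 counted pairs of 66 reactions in this class, a barrier's move has a median size of 0.5 kcal/mol, a gap's move one of 0.1 kcal/mol, and eight of ten gaps move by no more than 0.5 kcal/mol; the order that is called in the gas phase, in 102 pairs, stands in the conductor-like model of acetonitrile in 95, is turned round in none and is too close to call in 7; this pair is among those counted. Should a further pair of this class come up, the gap in the conductor-like model of acetonitrile is usually found within 0.5 kcal/mol of the gap in the gas phase; the barriers themselves move at least twice as far: 0.5 kcal/mol in the median against 0.1 kcal/mol; the 0.5 kcal/mol comes from the spread of the gaps' moves and holds nothing of the error of the continuum model. For this pair the gap's move is 0.0 kcal/mol: within the 0.5 kcal/mol of eight in ten; the pair's order holds: the ethyl member has the lower barrier in the gas phase and in the conductor-like model of acetonitrile.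

How often such an estimate holds was counted on some computed cases of the class; for further cases it may hold less often.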